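`CS[C:1](=[S:5])[O:7][c:4]1ccc(N(C)C(C)=O)cc1`

We have to make C4-S5 and break C4-O7, and the whole change stands on the board as `CS[C:1](=[S:5])[O:7][c:4]1ccc(N(C)C(C)=O)cc1>>CS[C:1]([S:5][c:4]1ccc(N(C)C(C)=O)cc1)=[O:7]`. The step drawn here, read from left to right, is a 1,3 shift of an aryl group from oxygen to sulfur in O-aryl thiono compounds.

Let us read the two sides slowly, atom by atom. On the left, C4 is the ring carbon that holds O7, and the ring carbon opposite it carries a nitrogen with a methyl group and an acetyl group. The benzene ring has six carbon atoms on both sides. C1 is bonded to three atoms: O7, S5 and the sulfur of the methylthio group. The bond from C1 to S5 is drawn double, the bond from C1 to O7 single. On the right, C4 holds S5, and the ring with its nitrogen group is drawn as it was. The methylthio group stays on C1 on both sides. O7-C1 rises to a double bond, and C1-S5 drops to a single bond. O7 and S5 are both attached to C1, so the new partner of C4 and its old partner are linked through C1 alone.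

What is open to us now is the path itself. Before we walk it, we agree that energies are given in electronic energy at B3LYP-D3(BJ)/def2-SVP in the gas phase and a barrier is counted from the minimum at the reactant end of the path, unless something else is named, and that by bond order is meant the Wiberg bond order in the IAO basis, by charge the IAO charge.

Let us take C4 and keep our eyes on its distances to S5 and O7: once 1% of the stretch of the path in which the bonds change lies behind, the electronic energy at B3LYP-D3(BJ)/def2-SVP in the gas phase has come to 15.7 kcal/mol above the minimum at the reactant end of the path; C4-S5 measures 2.61 Å (bond order 0.06), C4-O7 measures 1.46 Å (0.90).

Where does the transition state lie? The transition state is reached at 48% of the stretch of the path in which the bonds change.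

How high is the barrier up to it? The calculation gives a barrier of 39.9 kcal/mol at B3LYP-D3(BJ)/def2-SVP in the gas phase, in electronic energy, above the minimum at the reactant end of the path. Beside it stands a barrier of 41.3 kcal/mol at ωB97M-V/def2-TZVP//B3LYP-D3(BJ)/def2-SVP in the gas phase, in electronic energy, above the minimum at the reactant end of the path.

Is this transition state early, central or late? Early or late is judged here by the bond orders: on average the two forming and breaking bonds have come 53% of their way at the transition state (early under 40%, late over 60%), which makes it central; the place on the way, in per cent of the stretch, is a second measure.

The path runs in one stage.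

We come back to C4, with S5 and O7 in view: once 95% of the stretch of the path in which the bonds change lies behind, the electronic energy at B3LYP-D3(BJ)/def2-SVP in the gas phase has come to 13.8 kcal/mol above the minimum at the reactant end of the path; C4-S5 measures 1.99 Å (bond order 0.93), C4-O7 measures 2.26 Å (0.04).

From the point at 95% of that stretch the energy has 27.3 kcal/mol yet to fall to the minimum at the product end of the path. Overall, we have a -13.5 kcal/mol reaction energy at B3LYP-D3(BJ)/def2-SVP in the gas phase, in electronic energy, between the minima at the two ends of the path.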